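The question is what happens in the step `C1O[CH2:4][CH:3]1[OH:5]>>C(O[CH3:4])[CH:3]=[O:5]`, and what barrier the calculation gives for it.

A hydroxyl group sits on C3, and C3 also carries one hydrogen. Its ring neighbours are C4 and an unlabelled methylene carbon. C4 is itself a methylene carbon, and the unlabelled ring oxygen links it to that other methylene carbon. The reactant `OC1COC1` is an oxetane, a four-membered cyclic ether, with its hydroxyl group on the carbon across the ring from the oxygen. The product `COCC=O` is methoxyacetaldehyde, an open-chain molecule that is both an ether and an aldehyde.

Its class: steps of two public data sets, computed anew, in which bonds between the same elements form, break and change their order in the same pattern.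

In the reactant H5 is bound to O5, and C4 stands two bonds from O5, through C3. Two bonds break in this step: O5-H5 and the ring bond C3-C4. One bond forms: C4-H5. H5 leaves O5 and ends up on C4. O5-C3 rises to a double bond. The remaining ring bonds stay as drawn: the unlabelled methylene carbon stays on C3, and the ring oxygen stays on C4 and on that methylene carbon. At the saddle point the reacting atoms C3, C4, H5 and O5 form a ring of four atoms.

New in the product are an aldehyde group and a methyl group. C3 now bears O5 as its carbonyl oxygen, along with one hydrogen and the methylene carbon, and C4, with three hydrogens, is the methyl group on the ether oxygen. The four-membered ring of the reactant is gone.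

Barriers from the minimum at the reactant end of the path, in electronic energy, in the gas phase, on geometries optimised at B3LYP-D3(BJ)/def2-SVP.

From M06-2X/def2-TZVP to ωB97M-V/def2-TZVP this step's barrier goes from 82.2 kcal/mol to 82.2 kcal/mol: by 0.0 kcal/mol.

In its class, 194 steps computed alike, the same change comes to -0.3 kcal/mol in the median and to between -1.2 kcal/mol and 0.0 kcal/mol in eight of ten: this step lies at the upper edge of that span.

Between M06-2X/def2-TZVP and ωB97M-V/def2-TZVP the class's median move is small, -0.3 kcal/mol: on a next step of this class computed alike it is the allowance that counts: 0.9 kcal/mol around the barrier at M06-2X/def2-TZVP with the median added, as in eight of ten or more of these steps.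

This step's own sum, 81.9 kcal/mol, misses its barrier at ωB97M-V/def2-TZVP by 0.3 kcal/mol: within the allowance; with nothing added the two barriers lie 0.0 kcal/mol apart; this step is itself among the 194 steps counted.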